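`CS(=O)(=O)[C-:9]([N+:3](C)=[CH2:4])[C:2](CC#N)=[O:1]`

Take the bonds C4-O1, N3-C4, C2-O1 and C9-C2 in the reaction as drawn: `CS(=O)(=O)[C-:9]([N+:3](C)=[CH2:4])[C:2](CC#N)=[O:1]>>CS(=O)(=O)[C:9]1=[C:2](CC#N)[O:1][CH2:4][N:3]1C`. As drawn, from left to right, this step is a ring closure of an acyl azomethine ylide to a 4-oxazoline. The reactant `[CH2:4]=[N+:3](C)[C-:9]([C:2](=[O:1])CC#N)S(C)(=O)=O` is an open chain that runs O1, C2, C9, N3, C4, with a formal negative charge on C9 and a formal positive charge on N3. C9 bears the methylsulfonyl group. N3 bears a methyl group and is double-bonded to the methylene carbon C4. C2 is a carbonyl carbon, double-bonded to O1, and it bears a cyanomethyl group. The two ends of the chain are O1 and C4, and the new bond C4-O1 forms between them. N3-C4 drops to a single bond, C2-O1 drops to a single bond, and C9-C2 rises to a double bond. The product `C[N:3]1[CH2:4][O:1][C:2](CC#N)=[C:9]1S(C)(=O)=O` has a new five-membered ring of O1, C2, C9, N3 and C4, with the double bond C9-C2 inside it. C4 is now a ring methylene between N3 and O1, and neither C9 nor N3 carries a formal charge. Gas phase, electronic energies, barriers from the reactant at its lowest located minimum; the geometries come from B3LYP-D3(BJ)/def2-SVP. This step's barrier is 4.4 kcal/mol at B3LYP-D3(BJ)/def2-SVP and 4.0 kcal/mol at B3LYP-D3(BJ)/def2-TZVP: it moves by -0.4 kcal/mol. The moves of 55 steps computed alike in its class have the median -0.4 kcal/mol; between -1.2 kcal/mol and +0.2 kcal/mol fall eight of ten moves: this step lies inside that span. The class's median move is small, -0.4 kcal/mol, so it is the allowance that counts; the barrier at B3LYP-D3(BJ)/def2-TZVP of a next step computed alike is estimated by its barrier at B3LYP-D3(BJ)/def2-SVP with the class's median added, give or take 0.8 kcal/mol: eight of ten or more of the counted steps lay inside. Left as they are, this step's two barriers are 0.4 kcal/mol apart; once the median is added the distance is 0.0 kcal/mol (the sum: 4.0 kcal/mol): within the allowance. The 55 steps counted include this step.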